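`C[C:1]1=[CH:7][CH:2]=[CH:5][CH2:9][S:6](=O)(=O)[CH2:8]1>>C[C:1](/[CH:7]=[CH:2]\[CH:5]=[CH2:9])=[CH2:8].O=[S:6]=O`

`CO[C:1]1=[CH:7][CH:2]=[CH:5][CH2:9][S:6](=O)(=O)[CH2:8]1>>CO[C:1](/[CH:7]=[CH:2]\[CH:5]=[CH2:9])=[CH2:8].O=[S:6]=O`

As drawn, from left to right, either reaction is a cheletropic loss of sulfur dioxide from a 2,7-dihydrothiepine 1,1-dioxide to a hexa-1,3,5-triene whose middle double bond is cis along the chain.

The ring and the bonds that change are the same in the methyl member and the methoxy member. Each starting material is a seven-membered ring of six carbons and one sulfur, and the sulfur carries two oxygens. S6 is bonded to the two methylene carbons C8 and C9, and the carbon chain between them runs C8, C1, C7, C2, C5, C9, with double bonds at C7-C1 and C5-C2. C9-S6 and C8-S6 break, which opens the ring, and no new bond joins two atoms that were apart. Each of C9-C5, C2-C7 and C1-C8 rises to a double bond, and each of C5-C2 and C7-C1 drops to a single bond. The one group that changes sits on C1: a methyl group in the methyl member, a methoxy group in the methoxy member. C1 has no bond to sulfur, but it is bonded to C8, a carbon whose bond to S6 breaks. The products are sulfur dioxide, which holds S6 and its two oxygens, and an open chain of six carbons with methylene ends at C8 and C9, still carrying the group on C1.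

The two barriers have the same kind of zero: the reactant at its lowest located minimum; the numbers compared are electronic energies in the gas phase; both levels use one set of geometries, optimised at B3LYP-D3(BJ)/def2-SVP; a gap is called only where it is larger than 1.0 kcal/mol.

At B3LYP-D3(BJ)/def2-SVP one finds a barrier of 20.0 kcal/mol for the methyl member and of 17.4 kcal/mol for the methoxy member: the two lie 2.6 kcal/mol apart, and the methoxy member has the lower barrier.

The methyl member comes to a barrier of 25.6 kcal/mol at B3LYP-D3(BJ)/def2-TZVP, the methoxy member to one of 23.1 kcal/mol; the methoxy member's is the lower by 2.5 kcal/mol.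

The barriers move by +5.6 kcal/mol for the methyl member and by +5.7 kcal/mol for the methoxy member between B3LYP-D3(BJ)/def2-SVP and B3LYP-D3(BJ)/def2-TZVP; taken as the methoxy member's barrier less the methyl member's, the gap is -2.6 kcal/mol at B3LYP-D3(BJ)/def2-SVP and -2.5 kcal/mol at B3LYP-D3(BJ)/def2-TZVP, a move of 0.1 kcal/mol.

Among 128 counted pairs that 92 reactions of the class form, the sizes of the moves have these medians: 4.9 kcal/mol for a barrier, 0.2 kcal/mol for a gap; for eight of ten gaps the move is 0.6 kcal/mol or less; the order that is called at B3LYP-D3(BJ)/def2-SVP, in 67 pairs, stands at B3LYP-D3(BJ)/def2-TZVP in 60, is turned round in none and is too close to call in 7; the count takes in this pair too.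

Should a further pair of this class come up, the gap at B3LYP-D3(BJ)/def2-SVP stands for the gap at B3LYP-D3(BJ)/def2-TZVP, give or take 0.6 kcal/mol in eight cases of ten; against a gap's 0.2 kcal/mol, a barrier's own median move is 4.9 kcal/mol: twice as much or more; none of these numbers says how accurate either level is.

This pair's own move of the gap, 0.1 kcal/mol, lies within the 0.6 kcal/mol that covers eight cases of ten; and the order stands: the lower barrier is the methoxy member's at B3LYP-D3(BJ)/def2-SVP and at B3LYP-D3(BJ)/def2-TZVP.

How often such an estimate holds was counted on some computed cases of the class; for further cases it may hold less often.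

On the same geometries the more reliable ωB97M-V/def2-TZVP gives barriers of 37.4 kcal/mol for the methyl member and 34.6 kcal/mol for the methoxy member.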